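A student asks: when a chlorofuran meets an aryl aldehyde, which bonds can form, and how do the rival paths compare?

Let us begin with the two molecules as they are drawn, `Cl[c:2]1o[cH:6][cH:8][cH:7]1` and `Clc1ccccc1[CH:3]=[O:5]`. In the furan, C2 carries the chlorine and the ring oxygen, C6 carries a hydrogen and the ring oxygen, and C7 and C8 lie between them in the five-membered ring. In the aldehyde, C3 is the carbonyl carbon, with one hydrogen and the aryl ring on it, and O5 is the carbonyl oxygen. The aryl ring has its own chlorine on the atom next to the one that holds C3.

The reacting ends are C2 and C6 on the furan and C3 and O5 on the aldehyde, and two bonds form between them. They can pair in two ways. The meta paths join C6 to C3 and C2 to O5, as in the endo meta path: `Cl[c:2]1o[cH:6][cH:8][cH:7]1.Clc1ccccc1[CH:3]=[O:5]>>Clc1ccccc1[C@@H:3]1[C@H:6]2O[C@:2](Cl)([CH:7]=[CH:8]2)[O:5]1`. The ortho paths join C2 to C3 and C6 to O5, as in the exo ortho path: `Cl[c:2]1o[cH:6][cH:8][cH:7]1.Clc1ccccc1[CH:3]=[O:5]>>Clc1ccccc1[C@H:3]1[C@@:2]2(Cl)O[C@H:6]([CH:8]=[CH:7]2)[O:5]1`. Each pairing comes as an endo and an exo path, four paths in all. In each of them the reacting atoms form a ring of six atoms at the transition state. On each path C3-O5, C2-C7 and C6-C8 drop to single bonds and C7-C8 rises to a double bond.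

What would one expect from the structures alone? The forecaster reasoned that the chlorine would push electron density onto the far end, C6, and leave C2 poor in electrons. It expected C3 to be the electrophilic end of the carbonyl group and O5 the electron-rich end. The forecaster argued that the meta paths would join the nucleophilic C6 to C3 and the electron-poor C2 to O5, and that this should give the lower-lying transition states. It thought that the ortho paths would force C2 into an electronically poor pairing with C3. Within the meta pair, the forecaster expected that the aryl group of the endo path would gain from overlap with the furan ring. Within the ortho pair, it expected that the endo path would press the chlorophenyl group against the chlorine on C2. The forecaster expected that the endo meta path would have the lowest barrier, that the exo meta path would come second, that the exo ortho path would come next and that the endo ortho path would come last.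

Here the level is ωB97M-V/def2-TZVP//B3LYP-D3(BJ)/def2-SVP in the gas phase, energies are told in electronic energy and a barrier is measured from the separated molecules, save where something else is named. Turning to the barriers, the blind forecast that the barriers would rise in the order the endo meta path, the exo meta path, the exo ortho path and the endo ortho path holds as far as the calculation tells them apart: in rising order of the barrier in electronic energy above the separated molecules at ωB97M-V/def2-TZVP//B3LYP-D3(BJ)/def2-SVP in the gas phase: the endo meta path, 21.3 kcal/mol, and the exo meta path, 21.5 kcal/mol, about the same; the exo ortho path, 23.4 kcal/mol, and the endo ortho path, 23.6 kcal/mol, about the same.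

Within the meta pair, the barrier in electronic energy above the separated molecules at ωB97M-V/def2-TZVP//B3LYP-D3(BJ)/def2-SVP in the gas phase of the exo meta path and that of the endo meta path lie 0.2 kcal/mol apart, which counts as about the same. The endo meta path and the exo meta path lie too close to name a winner. Across the fork, with the endo label kept, the barrier in electronic energy above the separated molecules at ωB97M-V/def2-TZVP//B3LYP-D3(BJ)/def2-SVP in the gas phase of the endo ortho path lies 2.3 kcal/mol above that of the endo meta path.

Now to the saddle points themselves. The charges are IAO charges and the bond orders are of Wiberg's kind, in the IAO basis, at B3LYP-D3(BJ)/def2-SVP. The transition state is central in all four paths. How far have the two new bonds come? On the meta paths, the two forming bonds have made 52% of their change in bond order on average at the transition state of the endo meta path, and the two forming bonds have made 52% of their change in bond order on average at the transition state of the exo meta path. For the ortho paths, the two forming bonds have made 54% of their change in bond order on average at the transition state of the exo ortho path, and the two forming bonds have made 53% of their change in bond order on average at the transition state of the endo ortho path.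

Do the two new bonds keep pace with each other? At the transition state of the endo meta path, C6-C3 is further along than C2-O5, and C2-C3 and C6-O5 are about equally far along at the transition state of the exo ortho path. For the four paths side by side, in rising order of the synchronicity at the transition state: the endo meta path, 0.78, and the exo meta path, 0.79, about the same; the endo ortho path, 0.92, and the exo ortho path, 0.96, about the same.

The charges on the reacting carbons come next. On the endo meta path the calculation places 0.28 e on C2 at the transition state of the endo meta path, 0.03 e on C6 and 0.12 e on C3. The exo ortho path has 0.13 e on C2 at the transition state of the exo ortho path, 0.19 e on C6 and 0.11 e on C3.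

O5 is the remaining reacting atom. In rising order of the charge on O5 at the transition state: the endo meta path, -0.49 e, and the exo meta path, -0.49 e, about the same; the endo ortho path, -0.45 e, and the exo ortho path, -0.45 e, about the same. Does the charge on O5 go along with the barrier here?

Among the four paths, in every pair that differs in both, the lower barrier in electronic energy above the separated molecules at ωB97M-V/def2-TZVP//B3LYP-D3(BJ)/def2-SVP in the gas phase goes with the more negative charge on O5 at the transition state.

Now the reaction energies. In rising order of the reaction energy in electronic energy between the separate, relaxed molecules of the two sides at ωB97M-V/def2-TZVP//B3LYP-D3(BJ)/def2-SVP in the gas phase: the exo meta path, -1.5 kcal/mol, and the endo meta path, -1.1 kcal/mol, about the same; the exo ortho path, 0.1 kcal/mol, and the endo ortho path, 1.0 kcal/mol, about the same. Does the reaction energy go along with the barrier here?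

Among the four paths, in every pair that differs in both, the lower barrier in electronic energy above the separated molecules at ωB97M-V/def2-TZVP//B3LYP-D3(BJ)/def2-SVP in the gas phase goes with the lower reaction energy between the separate, relaxed molecules of the two sides.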